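`C1c2n(CCCC1)ncc2-c1cc(N[C:7]([C@H:4]2[CH2:1][CH2:5][CH2:2][C@H:6]([CH2:3]2)[NH:8]C(=O)C)=O)ncc1Cl`

An acetamide nitrogen, N8, sits on C6 of the ring, and an amide carbonyl carbon, C7, sits on C4; that amide leads out to a chlorinated pyridine carrying a fused pyrazole. C6 and C4 are both bonded to C3.

`C1c2n(CCCC1)ncc2-c1cc(N[C:7]([C@H:4]2[CH2:1][CH2:5][CH2:2][C@H:6]([CH2:3]2)[NH:8]C(=O)C)=O)ncc1Cl`

The moving part is the ring C6-C2-C5-C1-C4-C3. The step is a cyclohexane ring leaving its chair. N8 on C6 is axial and C7 on C4 is axial in the starting chair. Both geometries and energies rest on OrbMol v2, which is a neural network potential. The path starts from this chair, which need not be the lower one.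

The forecaster first read the ring as carrying both substituents on the same face, in the unfavourable diaxial chair, with N8 and C7 pressed together across C3 and against the axial hydrogen on C5. Taking parent cyclohexane as the reference, it reasoned that this strained start ought to reduce both the barrier and the energy of the twist-boat, as twisting splays N8 and C7 apart. In the gas phase, however, it saw that the amides could use their proximity, with the hydrogen on N8 bonding to the carbonyl oxygen on C7 or the anilide-type hydrogen bonding to the acetyl oxygen. That contact was judged to stabilise the starting chair and give back part of the strain penalty, while the twist-boat probably kept only a stretched, less ideal version of it. The remote heteroaryl group was expected to rotate along and add little. Weighing these effects, the forecaster placed the barrier somewhat under the parent value and the twist-boat clearly above the start.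

A chair stands at the start and a twist-boat at the end. The zero is the first minimum, with gas-phase electronic energy. The path between them crosses a 9.8 kcal/mol barrier. The barrier is that of a single initial conformer. On the barrier the forecaster offered 9.0 kcal/mol, which is 0.8 kcal/mol too low. The step ends 4.9 kcal/mol above its start. The guess of 3.5 kcal/mol for the end minus the start lay 1.4 kcal/mol too low. The ring's puckering amplitude goes from 0.54 Å in the chair to 0.57 Å at the top of the barrier and to 0.76 Å in the twist-boat. The potential mimics ωB97M-V with def2-TZVPD. The profile also gives 4.9 kcal/mol for the reverse step. The other chair lies beyond this step and was not calculated.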